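Picture what the forecaster had in front of it: the reactant `[H]/N=[C:1]([CH:7]=O)\[C:8](N)=[CH:9]\C`, the product `C[CH:9]([CH:7]=O)[C:8](N)=[C:1]=N`, the list of bonds that change, and the setting of the calculation. What did it lack? Every number. You are in the same position for the next few minutes, so read the structures with me.

In the reactant the formyl carbon C7 is bonded to C1, the carbon of the imine group. C1 is bonded to C8, which bears the amino group, and C8 is double-bonded to C9, which bears the methyl group. In the product C7 sits on C9. So C7-C9 forms and C1-C7 breaks. In the drawn structures C1-C8 rises to a double bond and C8-C9 drops to a single bond. Which atoms make up the reacting ring? C1, C8, C9 and C7, four of them.

How did the forecaster argue from there? The forecaster pictured a shift of the formyl group in which C7 would bridge C1 and C9 at one transition state. It reasoned that the reactant would give up a conjugated chain from enamine through imine to aldehyde, and that the product would carry a costly cumulated linkage at C1. The product was therefore expected to lie above the reactant. The forecaster judged that a shift of this type should be formally forbidden, and that the barrier should be high for that reason. From the expected energy cost it inferred that the transition state should look like the product. The forming bond was expected to be fairly short there, and the breaking bond was expected to be the more stretched of the two.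

Now the calculation.

Bond orders (Wiberg, IAO basis) and IAO charges are ours, at B3LYP-D3(BJ)/def2-SVP on the geometries of the RGD1 data set. The saddle point and the energies are that set's own: electronic energies at B3LYP-D3/TZVP in the gas phase, each side as the set optimised it. The set assigned the saddle point to this reaction with a trained classifier, and it reports no path followed from it at a DFT level.

Where do the two bonds to C7 stand? The saddle point shows lengths of 1.72 Å for C7-C9 and 1.73 Å for C1-C7 at the transition state. The bond orders that go with these distances are a bond order of 0.71 for C7-C9 and a bond order of 0.65 for C1-C7. On how far each has come: C7-C9 stands at 73% of its change in bond order, and C1-C7 stands at 32% of its change in bond order. For the pair as a whole, on average the two forming and breaking bonds stand at 53% of their change in bond order. And the two bonds of the carbon frame? The calculation gives a bond order of 1.10 for C1-C8 and a bond order of 1.09 for C8-C9.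

How high is the saddle point? The calculation gives a barrier of 60.8 kcal/mol above the reactant. For the step as a whole it gives a 14.2 kcal/mol reaction energy. The way back has a 46.6 kcal/mol reverse barrier above the product.

You can now go through the verdicts item by item. On the forming bond: the blind forecast of 2.00 Å for C7-C9 at the transition state is 0.28 Å longer than the calculated value. On the breaking bond: the forecast of 2.15 Å for C1-C7 is 0.42 Å longer than the calculated value. On the position of the saddle point: the blind forecast that the transition state would be late does not hold: this is a central transition state. On the height: the blind forecast of 45.0 kcal/mol for the barrier lies 15.8 kcal/mol under the calculated value.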